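`COC(OC)/[CH:7]=[CH:4]/[CH2:2][Si:5](F)(F)F>>COC(OC)[C@H:7]([CH:4]=[CH2:2])[Si:5](F)(F)F` and `F[Si:5](F)(F)[CH2:2]/[CH:4]=[CH:7]/c1cccnc1>>F[Si:5](F)(F)[C@@H:7](c1cccnc1)[CH:4]=[CH2:2]`

Taken from left to right as drawn, each of the two reactions is a 1,3-silyl shift of an allylsilane.

Both reactions have the same reacting frame: a silicon atom, Si5, bearing three fluorines, and a chain of three carbons, C2, C4 and C7. On the left-hand side of each stands the allylsilane, with Si5 bonded to the methylene carbon C2 and a double bond between C4 and C7. On the right-hand side stands its isomer, with Si5 bonded to C7 and a vinyl unit on that carbon, whose methylene end is C2. The right-hand side has the Si5-C7 bond, which the left-hand side lacks, and the Si5-C2 bond is gone. C2-C4 rises to a double bond, and C4-C7 drops to a single bond. The one group changed is the substituent on C7: the dimethoxymethyl member carries a dimethoxymethyl group there, a carbon with two methoxy groups, and the 3-pyridyl member a 3-pyridyl ring, attached through a ring carbon. On the left-hand side this group sits directly on C7, an alkene carbon and one of the atoms whose bonds change; on the right-hand side it sits on that same atom, which now carries Si5 as well.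

Lower means further towards the negative; at 1.0 kcal/mol or less apart, two reaction energies are too close to call; either member's reaction energy is a difference between the reactant and the product, each at its lowest located minimum: right-hand side less left-hand side; the four reaction energies are computed at B3LYP-D3(BJ)/def2-SVP for the gas phase; the four numbers rest on the structures optimised at B3LYP-D3(BJ)/def2-SVP, on which the harmonic frequencies are computed at the same level; zero-point correction means adding, for each molecule, the energy that its harmonic vibrations keep at absolute zero.

For the reaction energy in electronic energy the calculation returns 1.4 kcal/mol for the dimethoxymethyl member and 6.0 kcal/mol for the 3-pyridyl member, so that the dimethoxymethyl member lies 4.6 kcal/mol lower.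

The dimethoxymethyl member's reaction energy in the zero-point-corrected energy amounts to 1.7 kcal/mol, the 3-pyridyl member's to 5.8 kcal/mol: a difference of 4.1 kcal/mol, and the dimethoxymethyl member lies lower.

Subtracting the dimethoxymethyl member's reaction energy from the 3-pyridyl member's gives the energy of a formal exchange: the 3-pyridyl member's reaction forwards, the dimethoxymethyl member's backwards.

The dimethoxymethyl member's reaction energy shifts by +0.3 kcal/mol between electronic energy and the zero-point-corrected energy; the 3-pyridyl member's shifts by -0.2 kcal/mol; the difference between the two changes by 0.5 kcal/mol, from +4.6 kcal/mol to +4.1 kcal/mol.

The count for this class covers 253 pairs built from 195 reactions: 0.2 kcal/mol is the median size of a difference's change, 0.2 kcal/mol that of a reaction energy's shift; in eight pairs out of ten the change is 0.3 kcal/mol or less; ranking is possible in electronic energy for 141 pairs: in the zero-point-corrected energy the ranking comes out the same in 127, opposite in none, too close to call in 14; the pairs counted for the class include this pair.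

In the case of one more pair from this class, the difference in the zero-point-corrected energy can be put equal to the one in electronic energy, a rule that is off by 0.3 kcal/mol or less eight times out of ten; the ranking is kept in 127 of 141 ranked pairs; here the difference is no steadier than a single reaction energy, whose median shift is 0.2 kcal/mol against 0.2 kcal/mol; the counts compare one setting with the other and give no verdict on the harmonic treatment.

This pair: a change of 0.5 kcal/mol in the difference, outside the 0.3 kcal/mol that covers eight pairs in ten; the dimethoxymethyl member stays the lower member, in electronic energy and in the zero-point-corrected energy.

How often such an estimate holds was counted on some computed cases of the class; for further cases it may hold less often.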